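`CC[C:3]#[N+:7][CH-:2][C:6](C)=[O:9]`

An ethyl group sits on C3 and a methyl group on C6 in this reaction as drawn: `CC[C:3]#[N+:7][CH-:2][C:6](C)=[O:9]>>CC[c:3]1[n:7][cH:2][c:6](C)[o:9]1`. As drawn, from left to right, this step is a ring closure of a C-acyl nitrile ylide to an oxazole. In the reactant, C3 carries a triple bond to N7, which bears the formal plus charge. N7 is joined to C2, a carbon with one hydrogen and the formal minus charge. C2 is bonded to C6, the carbonyl carbon of the acetyl group, and O9 is the oxygen of that carbonyl. The new bond C3-O9 forms and closes a five-membered ring that holds one nitrogen and one oxygen. C3 now bears the ethyl group, N7 and O9. In the drawn product, C6-O9 drops to a single bond, C2-C6 rises to a double bond, C3-N7 is a double bond, and both formal charges are gone. Electronic energies in the gas phase, barriers from the reactant at its lowest located minimum; both levels on geometries from B3LYP-D3(BJ)/def2-SVP. Between M06-2X/def2-TZVP and ωB97M-V/def2-TZVP this step's barrier moves by -1.4 kcal/mol: from 2.1 kcal/mol to 0.7 kcal/mol. In its class the 53 steps computed alike have a median move of -1.9 kcal/mol; eight of ten moves range from -3.2 kcal/mol to -1.3 kcal/mol: this step lies inside that span. On a next step computed alike the M06-2X/def2-TZVP barrier and the class's median together estimate the barrier that ωB97M-V/def2-TZVP would give, allowance 1.3 kcal/mol: in the class itself that held for eight of ten or more of the steps. Left as it stands, this step's 2.1 kcal/mol at M06-2X/def2-TZVP lies 1.4 kcal/mol from its barrier at ωB97M-V/def2-TZVP; the median puts the sum at 0.2 kcal/mol, a distance of 0.5 kcal/mol: within the allowance. This step is one of the 53 steps counted.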